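`Fc1cccc([C@H:1]2O[CH2:8][CH:7]=[CH:5]2)c1`

Let us begin with what stands on the ring as we draw it. The ring has five members: one oxygen and the four carbons C1, C5, C7 and C8. C1 sits next to the oxygen and carries a fluorophenyl group and the hydrogen H1. C8 sits on the other side of the oxygen and carries H8 and one further hydrogen. C5 and C7 share the ring's double bond, with C5 joined to C1 and C7 joined to C8. So the two hydrogens we care about stand on the two saturated carbons that flank the oxygen, and each of those carbons has one end of the double bond as its neighbour.

Here is the step as a whole: `Fc1cccc([C@H:1]2O[CH2:8][CH:7]=[CH:5]2)c1>>Fc1cccc(-[c:1]2o[cH:8][cH:7][cH:5]2)c1.[H][H]`.

The step drawn here, read from left to right, is a loss of dihydrogen from a five-membered ring (a 1,4-elimination across the ring).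

Let us read the two sides of the arrow against each other. On the right we see the fluorophenyl group on a ring of the same five atoms, and a separate molecule of dihydrogen. The H1-H8 bond forms. H1-C1 breaks, and C8-H8 breaks. C1-C5 rises to a double bond, C7-C8 rises to a double bond, and C5-C7 drops to a single bond. That gives us one bond formed, two broken and three that change their order.

We have no numbers on the board yet, so what would one expect from the structures alone? The forecaster reasoned that no intermediate would offer a place to stop. It mistakenly took a half-broken state to be a diradical with nothing to stabilise it (the neighbouring double bond and oxygen would in fact stabilise the ring radical), so it expected the path to run through one transition state in one stage.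

Then the height. The forecaster argued that two strong carbon-hydrogen bonds would have to weaken before the new bond and the furan ring pay anything back. It expected the fluorophenyl group on C1 to lower the barrier a little by stabilising the electron deficiency developing at that benzylic position, and it guessed a figure for the barrier on that account.

The timing should be uneven. The forecaster reasoned that the benzylic H1-C1 bond next to the oxygen would lengthen first. It expected H1 then to swing toward H8. The H1-H8 bond would then change before C8-H8, which should still be only partly broken. The forecaster judged the step to be roughly balanced in energy or mildly uphill, so it expected the transition state near the middle of the path.

Now to the calculation. Before any height goes on the board we fix our terms: energies are given in electronic energy at B3LYP-D3(BJ)/def2-SVP in the gas phase, unless something else is named, and a barrier is counted from the minimum at the reactant end of the path. For the bonds, bond orders are Wiberg bond orders in the IAO basis.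

Where on the path do we find the transition state? The transition state comes at 37% of the stretch of the path in which the bonds change. Three bonds around H1 and H8 are the ones to watch at that spot: at 37% of the stretch of the path in which the bonds change the electronic energy at B3LYP-D3(BJ)/def2-SVP in the gas phase is 48.3 kcal/mol above the minimum at the reactant end of the path, with H1-H8 at 1.07 Å (bond order 0.40), H1-C1 at 1.52 Å (0.45), C8-H8 at 1.46 Å (0.49).

How high is that saddle? The climb comes out as a barrier of 48.3 kcal/mol in electronic energy above the minimum at the reactant end of the path at B3LYP-D3(BJ)/def2-SVP in the gas phase. Beside it stands a barrier of 51.9 kcal/mol in electronic energy above the minimum at the reactant end of the path at ωB97M-V/def2-TZVP//B3LYP-D3(BJ)/def2-SVP in the gas phase. The blind forecast of 52.0 kcal/mol for the barrier in electronic energy above the minimum at the reactant end of the path at B3LYP-D3(BJ)/def2-SVP in the gas phase lies 3.7 kcal/mol over the calculated value.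

Now the shape of the path: the blind forecast that the path would run in one stage holds: the path runs in one stage. And for the place of the saddle on that path, the forecast that the transition state would be central holds: judged by how far the bond changes have come, the transition state is central.

Do H1-C1 and C8-H8 move together or one after the other? Along the path H1-C1 and C8-H8 change together. H1-C1 and C8-H8 are about equally far along at the transition state. Each of the three bonds can be followed on the same scale: H1-C1 reaches half of its change at 37% of the stretch of the path in which the bonds change, C8-H8 reaches half of its change at 39% of that stretch, and H1-H8 reaches half of its change at 43% of that stretch. That leaves the timing of the new bond: the blind forecast that H1-H8 would change before C8-H8 along the path stays open: the calculation does not settle it.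

We walk on beyond the saddle point and keep our eyes on the same atoms, the two ring carbons and the two hydrogens that leave them. Our next stop on the path has the same three bonds to read: at 72% of the stretch of the path in which the bonds change the electronic energy at B3LYP-D3(BJ)/def2-SVP in the gas phase is 32.3 kcal/mol above the minimum at the reactant end of the path, with H1-H8 at 0.78 Å (bond order 0.84), H1-C1 at 1.88 Å (0.10), C8-H8 at 1.83 Å (0.12).

The point at 72% of that stretch is not the path's end: its energy stands 26.2 kcal/mol above the minimum at the product end of the path. Then comes a reaction energy in electronic energy between the minima at the two ends of the path at B3LYP-D3(BJ)/def2-SVP in the gas phase that comes to 6.1 kcal/mol.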